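`C=C/[CH:8]=[CH:5]\[CH:1]=[CH:6]/[CH2:3]C1CCC1>>C=C[CH2:8]/[CH:5]=[CH:1]\[CH:6]=[CH:3]\C1CCC1`

`C=C/[CH:8]=[CH:5]\[CH:1]=[CH:6]/[CH2:3]c1ccc(C(F)(F)F)cc1>>C=C[CH2:8]/[CH:5]=[CH:1]\[CH:6]=[CH:3]\c1ccc(C(F)(F)F)cc1`

As drawn, from left to right, either reaction is a [1,5]-sigmatropic hydrogen shift.

The single change between the two structures is the group on C3: a cyclobutyl group in the cyclobutyl member, a 4-(trifluoromethyl)phenyl group in the 4-(trifluoromethyl)phenyl member. The cyclobutyl group is a saturated ring of four carbons. The 4-(trifluoromethyl)phenyl group is a benzene ring of six carbons, with a trifluoromethyl group on the ring carbon opposite the point of attachment. The rest of each reactant is the same open chain of seven carbons. Read from its methylene end, it runs through a vinyl group to C8, C5, C1, C6 and C3. Three conjugated double bonds stand in a row along it: the one of the vinyl group, C5-C8 and C1-C6. C3 is a saturated carbon that bears the varied group, the hydrogen H3 and one further hydrogen. In both reactions, H3-C8 forms and H3-C3 breaks. C3-C6 rises to a double bond and C1-C5 rises to a double bond, while C6-C1 drops to a single bond and C5-C8 drops to a single bond. The varied group therefore sits directly on a reacting atom, the carbon that gives up H3. Each product is again an open chain: C8 is now a saturated carbon between the untouched vinyl group and a conjugated diene, and the varied group stands on the diene's end, at C3.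

Which barrier is the lower is said only for gaps over 1.0 kcal/mol; the kind of energy and the level stay the same throughout: electronic energy, at B3LYP-D3(BJ)/def2-SVP; each structure is the one optimised in the gas phase, with the solvent model added by a single-point calculation; the zero of both barriers is the reactant at its lowest located minimum.

The cyclobutyl member comes to a barrier of 39.7 kcal/mol in the gas phase, the 4-(trifluoromethyl)phenyl member to one of 35.9 kcal/mol: the 4-(trifluoromethyl)phenyl member has the lower barrier, by 3.8 kcal/mol.

The barriers in a conductor-like polarizable continuum model of acetonitrile are 40.6 kcal/mol for the cyclobutyl member and 36.8 kcal/mol for the 4-(trifluoromethyl)phenyl member; the 4-(trifluoromethyl)phenyl member's is the lower by 3.8 kcal/mol.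

Between the gas phase and the conductor-like model of acetonitrile the two barriers move by +0.9 kcal/mol (the cyclobutyl member) and +0.9 kcal/mol (the 4-(trifluoromethyl)phenyl member); the gap, the 4-(trifluoromethyl)phenyl member's barrier less the cyclobutyl member's, stays at -3.8 kcal/mol: unchanged to the tenth.

For the 243 pairs counted in this class, which 139 reactions make up, the same change of medium moves a barrier by 0.6 kcal/mol in the median and a pair's gap by 0.1 kcal/mol, sizes without sign; eight of ten gaps move by 0.4 kcal/mol or less; of the 113 pairs whose gap is called in the gas phase, the order in the conductor-like model of acetonitrile is the same in 105, the reverse in none and too close to call in 8; this pair is one of those counted.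

For a further pair of this class, the gap in the gas phase carries over to the conductor-like model of acetonitrile as it is, within 0.4 kcal/mol in eight cases of ten; a barrier by itself moves by 0.6 kcal/mol in the median, at least twice as far as a gap (0.1 kcal/mol); the 0.4 kcal/mol comes from the spread of the gaps' moves and says nothing of the error of the continuum model.

The gap of this pair moves by 0.0 kcal/mol, which lies within the 0.4 kcal/mol that covers eight cases of ten; the pair's order holds: the 4-(trifluoromethyl)phenyl member has the lower barrier in the gas phase and in the conductor-like model of acetonitrile.

How often such an estimate holds was counted on some computed cases of the class; for further cases it may hold less often.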